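In `c12[C@]3(C(=O)Oc4c3c(/C=C/c3ccc(cc3)O)cc([c:3]4)OC[CH:1]=[CH2:6])[C@H](Oc1cc(O)cc2O)c1ccc(O)cc1>>c1c(/C=C/c2c3c([c:3]4[CH2:6][CH:1]COc4c2)OC(=O)[C@]23[C@@H](c3ccc(cc3)O)Oc3c2c(cc(O)c3)O)ccc(c1)O`, the ring carbon C3 bears no hydrogen and carries the unpaired electron of the reactant. One ring neighbour of C3 carries the allyloxy group and the other carries the lactone oxygen. C1 and C6 are the alkene carbons of the allyl group, and C6 is its terminal methylene end. The change drawn is an attack of an aryl radical on an allyl group that closes a six-membered ring. C6-C3 forms and C6-C1 turns into a single bond, and in the product the unpaired electron sits on C1.

The forecaster reasoned that the radical at C3 would be highly reactive, with its electron in an in-plane orbital. It expected the barrier to exceed that of an intermolecular addition to a terminal alkene. The tether should impose that cost, since the allyl ether would have to distort for C6 to reach C3. The aryl oxygen should add a small penalty by keeping its lone pair conjugated with the ring. The forecaster reasoned that the forming bond would be long, but the tether should pull the partners together, so that bond was expected to be slightly shorter than in an unconstrained addition.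

The optimised transition state has C6-C3 at 2.35 Å at the transition state. The forecast of 2.30 Å for C6-C3 was 0.05 Å too short. The alkene bond shows C6-C1 of length 1.32 Å at the start of the path and C6-C1 measuring 1.34 Å at the saddle. The other side of the step has a C6-C1 length of 1.48 Å at the product end of the path and C6-C3 measuring 1.51 Å at the end of the path.

What is the barrier? For the energies, gas-phase electronic energy is meant, measured from the starting minimum. Both energies and geometries stem from OrbMol v2, which is a neural network potential. The calculation arrives at a barrier that comes to 3.9 kcal/mol. The blind guess of 8.5 kcal/mol for the barrier proved 4.6 kcal/mol too high. The step as a whole has a reaction energy of -41.3 kcal/mol from the first minimum to the last. The barrier is that of one starting conformer. The potential imitates ωB97M-V with def2-TZVPD.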